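A: The forecaster could see the structures, the bonds that change and what was asked. It could see no number of the calculation. The drawing before it was `Cn1c2c(cc(cc2)OC)cc1C[N:8](CCC[CH2:6][Br:2])Cc1ccccc1>>C1[N+:8](Cc2ccccc2)(Cc2cc3c(n2C)ccc(OC)c3)[CH2:6]CC1.[Br-:2]`.

B: What stands at the reacting atoms in that drawing?

A: N8 carries three carbon groups: a benzyl group, a methylene joined to a fused ring system with a methoxy group, and a chain of four carbons. That chain ends in C6, which bears Br2. N8-C6 forms and C6-Br2 breaks. The product holds a five-membered ring. Its nitrogen carries a positive charge, and bromide stands apart as an anion. The drawing shows a cyclisation in which an amine expels bromide from its own chain.

B: How did the forecaster get from there to a barrier?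

A: The forecaster reasoned that a neutral molecule turning into a cation and an anion would create charge. It expected the transition state to pay for that separation in the gas phase with little help beyond the attraction of the developing ion pair. The forecaster thought the nitrogen would be a fairly good nucleophile. It expected the tether to make the approach easy, and it judged that bromide should be a good leaving group.

B: Did it reason about the two bonds as well?

A: The forecaster argued that C6-Br2 should stretch a long way so that charge could build on bromine. It expected N8-C6 at the saddle to stay clearly longer than in the product, and it thought the constrained ring should favour a compact approach.

B: Now the calculation.

A: Geometries and energies were computed with OrbMol v2, a neural network potential. Throughout, the scale is gas-phase free energy (low modes after Grimme, 298 K, 1 atm), from the path's first minimum.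

B: How high is the climb?

A: The step has a barrier of 30.1 kcal/mol. The blind forecast of 23.0 kcal/mol for the barrier lay 7.1 kcal/mol too low. The path began from a single starting conformer.

B: And the energy of the product side?

A: The calculation arrives at a 1.9 kcal/mol reaction energy from the first minimum to the last, the products lying together as an ion pair.

B: Now the two bonds at the saddle point.

A: Here, GFN2-xTB gave the bond orders, of Wiberg's kind. The two changing bonds show an N8-C6 bond order of 0.32 at the transition state and a C6-Br2 bond order of 0.55.

B: What about the carbon-bromine distance?

A: The optimised structures have C6-Br2 measuring 1.95 Å at the reactant end of the path and a C6-Br2 distance of 2.50 Å at the saddle point. The forecast of 2.56 Å for C6-Br2 lay 0.06 Å too long.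

B: And the bond that forms?

A: The computed structures show N8-C6 measuring 1.52 Å in the path's last minimum and an N8-C6 distance of 2.06 Å in the transition structure. The forecast of 2.05 Å for N8-C6 ended up 0.01 Å too short. The potential imitates ωB97M-V in def2-TZVPD. The uphill reaction energy belongs to the gas phase. A polar solvent stabilises the ammonium and bromide ions, and there such a ring closure runs downhill.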